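The reactant `CNC(N)C(C)O` is an open chain, and with its reacting atoms labelled it reads `C[CH:4](O)[CH:3](N)[NH:1][CH3:8]`. C3 carries an amino group, the nitrogen N1 and the carbon C4. C4 bears a hydroxyl group and a methyl group. N1 is bonded to C8, and H8 is one of the hydrogens on C8.

What becomes of this chain? The whole change is `C[CH:4](O)[CH:3](N)[NH:1][CH3:8]>>N[CH-:3][NH+:1]=[CH2:8].C[CH2:4]O`. Two molecules come out of one: `[CH2:8]=[NH+:1][CH-:3]N`, drawn with a positive charge on N1 and a negative charge on C3, and `CCO`.

Which bonds must change for that? C3-C4 breaks, and that cuts the chain in two. C8-H8 breaks, and C4-H8 forms, so H8 passes from the carbon on N1 to the carbon that has just been set free. Between N1 and C8 the product is drawn with a double bond.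

How high is the saddle point over which this happens? An energy needs its convention, and what follows is electronic energy at ωB97M-V/def2-TZVP on geometries from B3LYP-D3(BJ)/def2-SVP in the gas phase wherever nothing else is named, with each barrier counted from the minimum at the reactant end of the path. For this reaction the computed path has a barrier of 77.4 kcal/mol in electronic energy above the minimum at the reactant end of the path at ωB97M-V/def2-TZVP//B3LYP-D3(BJ)/def2-SVP in the gas phase.

Where do the two fragments end up in energy? The products are reached with a reaction energy of 45.2 kcal/mol in electronic energy between the minima at the two ends of the path at ωB97M-V/def2-TZVP//B3LYP-D3(BJ)/def2-SVP in the gas phase.

What could be said of the barrier from related reactions alone, with nothing calculated for this chain?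

The class is defined by the bonds that form, break and change their bond order (C4-H8 forms, C3-C4 and C8-H8 break, and C3-N1 changes its bond order), by one reactant molecule and by the RGD1 data set, computed anew at B3LYP-D3(BJ)/def2-SVP; nothing else is shared by rule. The numbers of the class are counted over 43 of the reactions of this class from the RGD1 data set that we have computed anew, each with a path of our own that joins its two ends.

Where does the middle of that set lie? The anchor is a median barrier of the class of 83.9 kcal/mol in electronic energy above the minimum at the reactant end of the path. Beside it stands a median reaction energy of the class of 50.2 kcal/mol in electronic energy.

What does the card say for the present case, and how near does it come? Here the class card's estimate of 84.1 kcal/mol for the barrier in electronic energy above the minimum at the reactant end of the path at ωB97M-V/def2-TZVP//B3LYP-D3(BJ)/def2-SVP in the gas phase, made without this reaction, came out 6.7 kcal/mol too high. How large are the card's misses over its own set? The count yields a mean absolute error of 5.2 kcal/mol for the card's own estimate of the barrier in electronic energy (the median of the other members), each member left out in turn.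

The lengths remain, and the breaking bond of the chain is the one to begin with. Among the transition states counted, the spread runs from a 10th-percentile C3-C4 length of 2.18 Å at the transition states of the class to a 90th-percentile C3-C4 length of 2.70 Å. For this chain the class card's estimate of 2.60 Å for C3-C4 at the transition state, made without this reaction, came out 0.03 Å too short.

And the two bonds to H8? On the forming side the set has a median C4-H8 length of 1.47 Å at the transition states of the class, and the class card's estimate of 1.47 Å for C4-H8 at the transition state, made without this reaction, came out 0.03 Å too short. On the breaking side it has a 10th-percentile C8-H8 length of 1.31 Å at the transition states of the class, and the class card's estimate of 1.36 Å for C8-H8 at the transition state, made without this reaction, came out 0.02 Å too long.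

What are the calculated values against which these estimates were held? The optimised saddle point has lengths of 1.50 Å for C4-H8 and 2.63 Å for C3-C4 and 1.34 Å for C8-H8 at the transition state.

How far have the bonds changed at that point? As a measure, the bond orders are of Wiberg's kind, in the IAO basis, at B3LYP-D3(BJ)/def2-SVP. By it, at the transition state, C4-H8 is less advanced than C3-C4, and C3-C4 is further along than C8-H8 at the transition state. As for its place on the path, the saddle point is central.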